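Bonds to make, from `C=C/[CH:4]=[N+:2](/C)[CH2-:9].CO[CH:7]=[CH2:6]>>C=C[C@@H:4]1[N:2](C)[CH2:9][C@@H:7](OC)[CH2:6]1`: C4-C6 forms and C9-C7 forms, and as drawn nothing breaks outright, while C4-N2 drops to a single bond and C6-C7 drops to a single bond.

As drawn, from left to right, this step is a 1,3-dipolar cycloaddition of an azomethine ylide to an alkene.

Start with the ylide, a three-atom chain running C4, N2, C9. C9 is a methylene end and carries the formal negative charge. N2 carries the formal positive charge and a methyl group; it is joined to C9 by a single bond and to C4 by a double bond. C4 bears one hydrogen and a vinyl group. Now the alkene, with C6 and C7 as its two carbons: C6 is a methylene end, and C7 bears one hydrogen and the methoxy group. New in the product is a five-membered ring, a pyrrolidine, running N2, C4, C6, C7, C9 in turn. The formal charges are gone and N2 is a neutral amine nitrogen. C4, with its vinyl group, and C7, with its methoxy group, are now stereocentres.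

Electronic energies in the gas phase, barriers from the separated molecules; both levels on geometries from B3LYP-D3(BJ)/def2-SVP. At B3LYP-D3(BJ)/def2-SVP this step's barrier is 3.0 kcal/mol, at ωB97M-V/def2-TZVP 5.5 kcal/mol: a move by +2.5 kcal/mol. Eight of ten of the 170 steps of its class computed alike show a move between +2.4 kcal/mol and +5.0 kcal/mol, with a median of +3.7 kcal/mol: this step lies inside that span. On a next step computed alike the B3LYP-D3(BJ)/def2-SVP barrier and the class's median together estimate the barrier that ωB97M-V/def2-TZVP would give, allowance 1.3 kcal/mol: eight of ten or more of the steps counted came within the allowance. Left as they are, this step's two barriers are 2.5 kcal/mol apart; the sum comes to 6.7 kcal/mol with the median, 1.2 kcal/mol away: within the allowance. This step is one of the 170 steps counted.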